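One bond forms and none breaks in the step `N(C(=O)NC)(c1c(Oc2ccccc2)c(cc([c:9]1)C(O)=O)NCc1ccccc1)C[CH:3]=[CH2:6]>>O(c1ccccc1)c1c(NCc2ccccc2)cc(C(O)=O)[c:9]2c1N(C(=O)NC)C[CH:3][CH2:6]2`: C6-C9 is new, and C6-C3 becomes single. What happens here is a closure of a six-membered ring by an aryl radical onto an allyl group. In the reactant, C9 is the ring carbon that carries the unpaired electron and no hydrogen. One neighbour of C9 bears the carboxylic acid group; the other bears the nitrogen that holds the allyl group and a methylcarbamoyl group. The phenoxy group and the benzylamino group sit on the next two ring carbons along from that nitrogen. C6 is the terminal methylene carbon of the allyl group, and C3 is its inner carbon. In the product, C6 is bonded to C9 and the unpaired electron stands on C3, inside the new ring.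

How far apart are C6 and C9 in the transition structure, and what has become of C6-C3 there? What is the barrier, and where does the step finish? The double bond of the allyl group has a C6-C3 length of 1.32 Å at the reactant end. The saddle point is defined by a C6-C9 distance of 2.37 Å at the transition state, alongside a C6-C3 distance of 1.34 Å at the saddle point. Then come a C6-C9 distance of 1.51 Å in the path's last minimum and a C6-C3 distance of 1.49 Å at the path's product end.

For the energies, numbers mean gas-phase electronic energy, measured from the minimum on the reactant side. Both energies and geometries stem from OrbMol v2, which is a neural network potential. The step has a barrier of 2.2 kcal/mol. For the step as a whole, the calculation finds a reaction energy of -38.4 kcal/mol, between the two end minima. One starting conformer stands behind the barrier. The potential imitates ωB97M-V with def2-TZVPD.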